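`C[Si](C)(C)[c:6]1[cH:7][cH:2]c(=O)o[cH:9]1.[CH:8]#[CH:3]>>C[Si](C)(C)[C:6]1=[CH:7][C@@H:2]2C(=O)O[C@H:9]1[CH:3]=[CH:8]2`

`O=c1o[cH:9][c:6](-c2ccccc2)[cH:7][cH:2]1.[CH:8]#[CH:3]>>O=C1O[C@H:9]2[C:6](c3ccccc3)=[CH:7][C@@H:2]1[CH:8]=[CH:3]2`

As drawn, from left to right, either reaction is a Diels-Alder reaction of a 2-pyrone with an alkyne.

Both reactions share one partner and one kind of ring. The partner is ethyne, with C8 and C3 joined by a triple bond. The ring is a six-membered pyrone made up of C2, C7, C6, C9, a ring oxygen and a carbonyl carbon. Double bonds are drawn between C2 and C7 and between C6 and C9, and the diene runs from C2 through C7 and C6 to C9. In the trimethylsilyl member and in the phenyl member alike, two bonds form: C2-C8 and C9-C3. No bond breaks in either reaction. C7-C6 rises to a double bond, C2-C7 and C6-C9 each drop to a single bond, and C8-C3 drops to a double bond. The one group that is changed sits on C6. In the trimethylsilyl member, a silicon atom carrying three methyl groups is bonded to C6; in the phenyl member, a benzene ring is bonded there through one of its carbons. C6 takes part in neither new bond, and it is the direct neighbour of C9, which gains the new bond to C3. C2 lies two bonds from C6, through C7. Each product is a bridged bicycle with C2 and C9 as bridgeheads, linked by three two-atom bridges: the carbonyl carbon with the ring oxygen, C7 with C6 and its group, and C8 with C3.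

The numbers compared are electronic energies in the gas phase; a gap is called only where it is larger than 1.0 kcal/mol; one set of geometries, from B3LYP-D3(BJ)/def2-SVP, serves both levels; a barrier means, for both members, the height above the separated molecules. At B3LYP/def2-SVP one finds a barrier of 26.5 kcal/mol for the trimethylsilyl member and of 24.8 kcal/mol for the phenyl member: the two lie 1.7 kcal/mol apart, and the phenyl member has the lower barrier. At B3LYP-D3(BJ)/def2-SVP the barrier is 18.8 kcal/mol for the trimethylsilyl member and 17.6 kcal/mol for the phenyl member; the phenyl member's is the lower by 1.2 kcal/mol. The trimethylsilyl member's barrier moves by -7.7 kcal/mol from B3LYP/def2-SVP to B3LYP-D3(BJ)/def2-SVP, the phenyl member's by -7.2 kcal/mol; taken as the phenyl member's barrier less the trimethylsilyl member's, the gap is -1.7 kcal/mol at B3LYP/def2-SVP and -1.2 kcal/mol at B3LYP-D3(BJ)/def2-SVP, a move of 0.5 kcal/mol. Over 533 counted pairs, made of 315 reactions of this class, a gap moves by 0.9 kcal/mol in the median where a barrier moves by 9.3 kcal/mol (sizes alone), and by 2.0 kcal/mol or less in eight pairs of ten; of the 329 pairs whose gap is called at B3LYP/def2-SVP, the order at B3LYP-D3(BJ)/def2-SVP is the same in 238, the reverse in 6 and too close to call in 85; this pair is one of those counted. Where a further pair of the class comes in, take the gap at B3LYP/def2-SVP as the estimate of the gap at B3LYP-D3(BJ)/def2-SVP, usually to within 2.0 kcal/mol; a barrier by itself moves by 9.3 kcal/mol in the median, at least twice as far as a gap (0.9 kcal/mol); what is counted is what the change of level does to a pair's gap, not the error of either level. The gap of this pair moves by 0.5 kcal/mol, which lies within the 2.0 kcal/mol that covers eight cases of ten; the phenyl member has the lower barrier at B3LYP/def2-SVP and at B3LYP-D3(BJ)/def2-SVP alike: the order holds.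

How often such an estimate holds was counted on some computed cases of the class; for further cases it may hold less often.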